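Which bonds have to be made and broken, and between which labelled atoms, in `C[C:10](=[O:3])[C:8](C1CCCC1)=[C:6]=[O:1].[CH:2]#[CH:9]>>C[c:10]1[o:3][cH:2][cH:9][c:6](=[O:1])[c:8]1C1CCCC1`? As drawn, from left to right, this step is a [4+2] cycloaddition of an alpha-oxoketene with an alkyne to a 4H-pyran-4-one.

Two bonds have to be made, O3-C2 and C6-C9, and none has to be broken; every other change is one of bond order. The alpha-oxoketene `C[C:10](=[O:3])[C:8](C1CCCC1)=[C:6]=[O:1]` is an open chain. Its carbon C8 bears a cyclopentyl group and is joined on one side to C10, the carbonyl carbon of an acetyl group, which carries O3 by a double bond and also bears a methyl group. On the other side C8 is doubly bonded to C6, the ketene carbon, which carries O1 by a double bond and has no further substituent. The four atoms O3, C10, C8 and C6 form the chain that takes up the alkyne: O3 and C6 stand at its two ends, and the double bonds O3-C10 and C8-C6 are joined through the single bond C10-C8. The alkyne `[CH:2]#[CH:9]` consists of two carbons, C2 and C9, joined by a triple bond, and each bears one hydrogen and no other group.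

C2 binds to O3 through the new bond O3-C2, and C9 binds to C6 through the new bond C6-C9. O3-C10 drops to a single bond, C8-C6 drops to a single bond, C10-C8 rises to a double bond, and C2-C9 drops to a double bond. C6-O1 is drawn double on both sides of the arrow.

The product `C[c:10]1[o:3][cH:2][cH:9][c:6](=[O:1])[c:8]1C1CCCC1` holds one new six-membered ring, made of O3 and five carbons, with the cyclopentyl group on C8, the methyl group on C10 and O1 on C6.

Both barriers count from the separated molecules, at B3LYP-D3(BJ)/def2-SVP, with geometries and harmonic frequencies of that level, as ideal gases at 298.15 K and 1 atm each; in this class two molecules meet at the saddle point. The Gibbs free energy of activation is the electronic barrier plus the changes in zero-point energy and thermal enthalpy, plus the entropy term, which is minus the temperature times the change in entropy. In electronic energy 18.5 kcal/mol, in free energy 29.9 kcal/mol: this reaction's correction comes to +11.4 kcal/mol. The entropy term alone comes to +11.3 kcal/mol: at the saddle point two molecules move as one unit, and free motion has turned into vibration. In the 239 reactions counted for this class the median correction is +12.7 kcal/mol, four in five from +11.4 kcal/mol to +13.9 kcal/mol; here it lies at the lower end of that range. Among these reactions a correction of +12.7 kcal/mol brought the electronic barrier to the one in free energy, within a margin of 1.3 kcal/mol, in at least four cases in five. 18.5 kcal/mol plus 12.7 kcal/mol makes 31.2 kcal/mol; computed: 29.9 kcal/mol; the gap, 1.3 kcal/mol, lies inside the margin.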